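Which bonds have to be made here, and which ones change? Take the step as drawn: `O=C1CC[N+:7](=[CH2:9])[N-:8]1.Fc1ccc([C:2]#[CH:4])cc1>>O=C1CC[N:7]2[CH2:9][C:2](c3ccc(F)cc3)=[CH:4][N:8]12`. You need two new bonds, C9-C2 and N8-C4. Neither partner comes apart. C9-N7 drops to a single bond, and the triple bond C2-C4 ends as a double bond. What do the drawn charges tell you? N7 is positive and N8 is negative in the five-membered ring of `C=[N+]1CCC(=O)[N-]1`, and the product carries no formal charge. C2 holds the fluorophenyl group, and C4 holds a hydrogen. The product, as drawn, has two fused five-membered rings.

As drawn, from left to right, this step is a 1,3-dipolar cycloaddition of an azomethine imine to an alkyne.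

The saddle point and the minima on both sides were optimised at B3LYP-D3(BJ)/def2-SVP in the gas phase, and the other two levels are single points on those structures. That leaves you two open questions. How high is the barrier? And how far does that number differ from level to level?

Here is the convention: unless something else is named, barriers are counted from the separated molecules and given in electronic energy, in the gas phase, at B3LYP-D3(BJ)/def2-SVP. For the level of the geometry, the calculation yields a barrier that comes to 7.2 kcal/mol in electronic energy above the separated molecules at B3LYP-D3(BJ)/def2-SVP in the gas phase. Now keep the structures and change the level, and what do you read? You find a barrier that comes to 15.1 kcal/mol in electronic energy above the separated molecules at B3LYP/def2-SVP//B3LYP-D3(BJ)/def2-SVP in the gas phase. And the remaining level? There you have a barrier that comes to 5.2 kcal/mol in electronic energy above the separated molecules at PBE0-D3(BJ)/def2-SVP//B3LYP-D3(BJ)/def2-SVP in the gas phase.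

Now look at the two ends of the step, the separate partners and the product. The level of the geometry assigns a -61.9 kcal/mol reaction energy in electronic energy between the separate, relaxed molecules of the two sides at B3LYP-D3(BJ)/def2-SVP in the gas phase. Next in line stands a -54.6 kcal/mol reaction energy in electronic energy between the separate, relaxed molecules of the two sides at B3LYP/def2-SVP//B3LYP-D3(BJ)/def2-SVP in the gas phase. The last entry is a -71.3 kcal/mol reaction energy in electronic energy between the separate, relaxed molecules of the two sides at PBE0-D3(BJ)/def2-SVP//B3LYP-D3(BJ)/def2-SVP in the gas phase.

What are the shifts in the barrier, then? Take the dispersion term on its own. At B3LYP-D3(BJ)/def2-SVP, in electronic energy, the D3(BJ) dispersion term lowers the barrier, counted from the separated molecules, by 7.9 kcal/mol. For the remaining level, set against B3LYP-D3(BJ)/def2-SVP, PBE0-D3(BJ)/def2-SVP//B3LYP-D3(BJ)/def2-SVP lowers the barrier, counted from the separated molecules, by 2.0 kcal/mol; both barriers are in electronic energy in the gas phase. Outside that comparison, ωB97M-V/def2-TZVP, which benchmarks usually find more accurate, gives this step a barrier of 11.0 kcal/mol and a reaction energy of -59.0 kcal/mol on the same geometries.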